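The bonds that have to be made and broken here are named by the atom labels of the reaction as drawn: `CN(C)C(=O)c1cc[c:2](-[c:8]2[n:6][o:7][c:5](=O)[o:3]2)cn1>>CN(C)C(=O)c1cc[c:2]([N:6]=[C:8]=[O:3])cn1.O=[C:5]=[O:7]`. As drawn, from left to right, this step is a loss of carbon dioxide from a dioxazolone to an isocyanate (the Lossen type).

On the left stands one molecule, a pyridine ring that carries a dimethylamide group and, at C2, a dioxazolone ring through the C2-C8 bond. The carbonyl carbon of the dimethylamide group is attached to the ring carbon next to the ring nitrogen, and that ring carbon lies opposite C2 in the six-membered ring. C2 bears no hydrogen, and both of its ring neighbours are carbons. The dioxazolone is a five-membered ring, read round as C8, N6, O7, C5 and O3. C5 carries a doubly bound oxygen outside the ring as well as its two ring oxygens, and C8 is bound to C2, N6 and O3. On the right stand two molecules. One is the isocyanate, in which C2 carries the chain N6, C8, O3. The other is carbon dioxide, made of C5, O7 and the outer oxygen of C5. The one new bond is C2-N6, which joins the ring carbon to the nitrogen. Three bonds are gone: C2-C8, N6-O7 and C5-O3. C8-O3 rises to a double bond, and O7-C5 rises to a double bond. N6, bound to C8 and O7 on the left, is bound to C2 and C8 on the right.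

Both levels are run on one set of geometries, from B3LYP-D3(BJ)/def2-SVP; the energies are electronic, in the gas phase; each reaction energy is taken between the separate, relaxed molecules of the two sides. From B3LYP/def2-SVP to B3LYP-D3(BJ)/def2-SVP this step's reaction energy goes from -45.9 kcal/mol to -42.4 kcal/mol; the shift is +3.5 kcal/mol. Over 256 counted steps of this class, the same change of level shifts the reaction energy by +3.5 kcal/mol in the median, by +3.2 kcal/mol to +4.2 kcal/mol in eight of ten; among those counted, this step lies inside that span. For a further step in this class, the class's rule gives its reaction energy at B3LYP-D3(BJ)/def2-SVP as the one at B3LYP/def2-SVP plus 3.5 kcal/mol; the margin is 0.7 kcal/mol (how far the span above reaches from its median); the margin tells how well the one level can stand in for the other in this class, not how accurate either is. Worked on this step, -45.9 kcal/mol plus 3.5 kcal/mol makes -42.4 kcal/mol: the value at B3LYP-D3(BJ)/def2-SVP, to the tenth.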